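Here is the problem as we have it on the board. The reaction is `C[N:1](C)/[C:2](O)=[N:5]\[CH3:8]>>C[N:1](C)[CH3:8].O[C:2]#[N:5]`, one reactant giving two products. We want the barrier, and we want the lengths of C8-N1, C8-N5 and N1-C2 at the transition state. On the convention: energies are given in electronic energy at B3LYP-D3/TZVP in the gas phase, unless something else is named, and a barrier is counted from the reactant as the data set optimised it on its own. The RGD1 data set gives the energies, at B3LYP-D3/TZVP; ours, on the set's geometries, are the bond orders and charges, at B3LYP-D3(BJ)/def2-SVP; the set assigned the saddle point to this reaction with a trained classifier, and it reports no path followed from it at a DFT level.

Let us read the structures. In the reactant, C2 carries three groups: a hydroxyl group, the dimethylamino nitrogen N1, and the imine nitrogen N5, which bears the methyl carbon C8. In the products, C8 sits on N1 as the third methyl group of an amine, and C2 keeps only its oxygen and N5. So the bookkeeping is short. C8-N1 forms. C8-N5 breaks. N1-C2 breaks. The four atoms N1, C2, N5 and C8 close a ring of four at the saddle point, with the methyl carbon placed between two nitrogens that hang on the same carbon.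

What would we say from the drawing alone? The forecaster pictured a displacement at the methyl carbon, with N1 expected to attack and N5 expected to leave. It reasoned that the lone pair of N1 is tied up with the imine, so that N1 should be a poor nucleophile until N1-C2 has lengthened considerably. The forecaster argued that the methyl carbon would have to flatten between the two nitrogens, and that the small ring would force both nitrogens to approach it at angles far from collinear. The forecaster concluded that the barrier should be very high. For the geometry it expected the methyl carbon to sit roughly equally distant from both nitrogens. The forecaster thought that N1-C2 would be well stretched though not broken, since its cleavage was thought to be driven by the arrival of the methyl group.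

Now the height. For this step the calculation gives an 84.2 kcal/mol barrier in electronic energy at B3LYP-D3/TZVP in the gas phase (above the reactant as the data set optimised it on its own). On the barrier: the blind forecast of 58.0 kcal/mol for the barrier in electronic energy at B3LYP-D3/TZVP in the gas phase (above the reactant as the data set optimised it on its own) came out 26.2 kcal/mol too low. The balance of the two sides comes out as a 26.7 kcal/mol reaction energy in electronic energy at B3LYP-D3/TZVP in the gas phase (between the molecules of the two sides, each as the data set optimised it on its own). For the way back the calculation gives a reverse barrier of 57.6 kcal/mol in electronic energy at B3LYP-D3/TZVP in the gas phase (above the separate products, each as the data set optimised it on its own).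

Next, where does the methyl carbon sit? In the calculated geometry, C8-N1 at the transition state, 2.10 Å, is shorter than C8-N5, 2.26 Å. On the forming bond: the blind forecast of 2.10 Å for C8-N1 at the transition state came out exactly right, which counts as a hit.

Then the third bond of the ring, the one between the amino nitrogen and the central carbon. The saddle point shows N1-C2 at 1.47 Å. On this bond: the forecast of 1.90 Å for N1-C2 came out 0.43 Å too long.

How far has each bond changed in that one picture? A word on the quantities before we use them: the charges are IAO charges and the bond orders are of Wiberg's kind, in the IAO basis, at B3LYP-D3(BJ)/def2-SVP on the data set's geometries. On the two bonds to the methyl carbon: C8-N1 has made 40% of its change in bond order at the transition state, and C8-N5 has made 59% of its change in bond order. On the bond to the central carbon: N1-C2 has made 18% of its change in bond order. The bond orders put it side by side: the bond order of C8-N5 at the transition state, 0.42, is smaller than that of N1-C2, 0.87. The remaining edge of the ring shows a C2-N5 bond order of 2.04 at the transition state. Over the three: on average the three forming and breaking bonds stand at 39% of their change in bond order, and the saddle point is early.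

In short: a barrier of 84.2 kcal/mol in electronic energy at B3LYP-D3/TZVP in the gas phase (above the reactant as the data set optimised it on its own); C8-N1 at 2.10 Å and C8-N5 at 2.26 Å and N1-C2 at 1.47 Å at the transition state.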